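Look at the reaction as drawn: `CC(C)(C)[N+:9](=[CH2:2])[O-:3].CC[C:7]#[CH:6]>>CC[C:7]1=[CH:6][O:3][N:9](C(C)(C)C)[CH2:2]1`. What sits on the reacting atoms? On the left, N9 carries a tert-butyl group and a formal positive charge, O3 next to it carries the formal negative charge, and C2 is a methylene end with two hydrogens. In the other molecule, C7 bears an ethyl group, while C6 is the terminal carbon with its one hydrogen. The step drawn here, read from left to right, is a 1,3-dipolar cycloaddition of a nitrone to an alkyne.

Which bonds must change? You can read that off the drawing. Two bonds form: C2-C7 and O3-C6. C2-N9 drops to a single bond, and the triple bond C7-C6 stands as a double bond in the product. So the product holds a five-membered ring made of C7, C6, O3, N9 and C2, with the tert-butyl group still on N9 and the ethyl group still on C7. At the saddle point the reacting atoms form a ring of five atoms.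

Where does that saddle point come from? It and the minima on both sides were optimised at B3LYP-D3(BJ)/def2-SVP, and every other level you meet today is a single point on those geometries. Two questions stay open. How high is the barrier at the level of the optimisation? And how far does that number differ from one level to another?

What follows is electronic energy at B3LYP-D3(BJ)/def2-SVP in the gas phase, with each barrier counted from the separated molecules, wherever nothing else is named. Where do we start? We start with a barrier of 10.2 kcal/mol at B3LYP-D3(BJ)/def2-SVP in the gas phase, in electronic energy, above the separated molecules. Keep those structures, and the next single point yields a barrier of 9.6 kcal/mol at B3LYP-D3(BJ)/6-31G(d)//B3LYP-D3(BJ)/def2-SVP in the gas phase, in electronic energy, above the separated molecules. Now to a third level: here you find a barrier of 12.7 kcal/mol at PBE0-D3(BJ)/def2-TZVP//B3LYP-D3(BJ)/def2-SVP in the gas phase, in electronic energy, above the separated molecules. What comes from the fourth? The calculation gives a barrier of 15.1 kcal/mol at M06-2X/6-311+G(d,p)//B3LYP-D3(BJ)/def2-SVP in the gas phase, in electronic energy, above the separated molecules. Two single points remain. One of them yields a barrier of 12.6 kcal/mol at ωB97X-D/def2-SVP//B3LYP-D3(BJ)/def2-SVP in the gas phase, in electronic energy, above the separated molecules. The other yields a barrier of 15.7 kcal/mol at ωB97X-D/6-311+G(d,p)//B3LYP-D3(BJ)/def2-SVP in the gas phase, in electronic energy, above the separated molecules.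

Now the other end of the path: what is the energy of the whole step? Taken in the same order, you begin with a reaction energy of -47.7 kcal/mol at B3LYP-D3(BJ)/def2-SVP in the gas phase, in electronic energy, between the separate, relaxed molecules of the two sides. Next stands a reaction energy of -49.4 kcal/mol at B3LYP-D3(BJ)/6-31G(d)//B3LYP-D3(BJ)/def2-SVP in the gas phase, in electronic energy, between the separate, relaxed molecules of the two sides. Then comes a reaction energy of -49.5 kcal/mol at PBE0-D3(BJ)/def2-TZVP//B3LYP-D3(BJ)/def2-SVP in the gas phase, in electronic energy, between the separate, relaxed molecules of the two sides. The fourth value is a reaction energy of -46.1 kcal/mol at M06-2X/6-311+G(d,p)//B3LYP-D3(BJ)/def2-SVP in the gas phase, in electronic energy, between the separate, relaxed molecules of the two sides. The fifth is a reaction energy of -52.9 kcal/mol at ωB97X-D/def2-SVP//B3LYP-D3(BJ)/def2-SVP in the gas phase, in electronic energy, between the separate, relaxed molecules of the two sides. And the sixth is a reaction energy of -46.4 kcal/mol at ωB97X-D/6-311+G(d,p)//B3LYP-D3(BJ)/def2-SVP in the gas phase, in electronic energy, between the separate, relaxed molecules of the two sides.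

Back to the barriers. How far does each single point stand from the starting value? Take them in the order you have just heard. For the first single point, going from B3LYP-D3(BJ)/def2-SVP to B3LYP-D3(BJ)/6-31G(d)//B3LYP-D3(BJ)/def2-SVP, in electronic energy in the gas phase, moves the barrier, counted from the separated molecules, by 0.6 kcal/mol: the two values count as about the same. For the second, going from B3LYP-D3(BJ)/def2-SVP to PBE0-D3(BJ)/def2-TZVP//B3LYP-D3(BJ)/def2-SVP, in electronic energy in the gas phase, raises the barrier, counted from the separated molecules, by 2.5 kcal/mol. For the third, going from B3LYP-D3(BJ)/def2-SVP to M06-2X/6-311+G(d,p)//B3LYP-D3(BJ)/def2-SVP, in electronic energy in the gas phase, raises the barrier, counted from the separated molecules, by 4.9 kcal/mol. For the fourth, going from B3LYP-D3(BJ)/def2-SVP to ωB97X-D/def2-SVP//B3LYP-D3(BJ)/def2-SVP, in electronic energy in the gas phase, raises the barrier, counted from the separated molecules, by 2.4 kcal/mol. And for the fifth, going from B3LYP-D3(BJ)/def2-SVP to ωB97X-D/6-311+G(d,p)//B3LYP-D3(BJ)/def2-SVP, in electronic energy in the gas phase, raises the barrier, counted from the separated molecules, by 5.5 kcal/mol.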